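`CO[C@@:5]12[CH:9]=[CH:3][C@@H:2]([O:1][C:11]1=O)[C:7](OC)=[CH:4]2`

Let us put the bicyclic reactant on the board and read the groups off it. C5 is a bridgehead: it carries a methoxy group and is joined to the carbonyl carbon C11, to C9 and to C4. The other bridgehead, C2, carries O1 and sits next to C7, which bears the second methoxy group. C7 is double-bonded to C4, C9 is double-bonded to C3, and O1 is joined to C11. So a six-membered ring of C5, C9, C3, C2, C7 and C4 is spanned by a two-atom bridge. We write the step out in full: `CO[C@@:5]12[CH:9]=[CH:3][C@@H:2]([O:1][C:11]1=O)[C:7](OC)=[CH:4]2>>CO[c:5]1[cH:9][cH:3][cH:2][c:7](OC)[cH:4]1.O=[C:11]=[O:1]`.

As drawn, from left to right, this step is a retro-Diels-Alder loss of carbon dioxide from the bicyclic adduct of a 2-pyrone and an alkyne.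

The two bonds that break are C5-C11 and C2-O1, and O1 leaves with C11 as carbon dioxide. The six ring atoms stay in one ring, with C4 standing between the two carbons that keep their methoxy groups.

What should we look for? The forecaster reasoned that two bonds of one bridge would break in a coupled way, through a single transition state with no intermediate. That would make the path one stage. The forecaster reasoned that the release of carbon dioxide and the new benzene ring would give a large driving force, so the transition state should come early. The forecaster judged C2-O1 to be the weaker and more polar bond of the pair. It mistakenly expected a developing electron deficiency at C2 to spread onto the methoxy-bearing C7, though C7 is the middle carbon of an allyl unit and resonance would carry the charge to C4 and C9 instead. It therefore expected C2-O1 to change ahead of C5-C11. The forecaster reasoned that the methoxy groups on both sides would lower the barrier, and it guessed a figure for that barrier from the structures alone.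

Now the calculation. What follows is electronic energy at B3LYP-D3(BJ)/def2-SVP in the gas phase wherever nothing else is named, with each barrier counted from the minimum at the reactant end of the path. The bond orders are of Wiberg's kind, in the IAO basis and the charges are IAO charges.

We walk the path from the reactant end and watch C5-C11 and C2-O1: 2% into the stretch of the path in which the bonds change, the electronic energy at B3LYP-D3(BJ)/def2-SVP in the gas phase stands at 3.8 kcal/mol above the minimum at the reactant end of the path; C5-C11 is 1.60 Å long (bond order 0.83), C2-O1 is 1.57 Å long (0.83).

Where does the transition state lie? The transition state lies at 34% of the stretch of the path in which the bonds change.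

And how do C5-C11 and C2-O1 stand there? 34% into the stretch of the path in which the bonds change, the electronic energy at B3LYP-D3(BJ)/def2-SVP in the gas phase stands at 14.3 kcal/mol above the minimum at the reactant end of the path; C5-C11 is 1.79 Å long (bond order 0.60), C2-O1 is 1.87 Å long (0.49).

How high is that climb? The calculation gives a barrier in electronic energy above the minimum at the reactant end of the path at ωB97M-V/def2-TZVP//B3LYP-D3(BJ)/def2-SVP in the gas phase that comes to 19.6 kcal/mol. Along the path itself we have a barrier in electronic energy above the minimum at the reactant end of the path at B3LYP-D3(BJ)/def2-SVP in the gas phase that comes to 14.3 kcal/mol. The blind forecast of 22.0 kcal/mol for the barrier in electronic energy above the minimum at the reactant end of the path at B3LYP-D3(BJ)/def2-SVP in the gas phase came out 7.7 kcal/mol too high.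

On the position of the saddle point, the blind forecast that the transition state would be early holds: the two breaking bonds have made 38% of their change in bond order at the transition state, on average: by that measure (under 40% early, over 60% late) it is early; where it lies on the way, in per cent of the stretch, is another measure.

Now the sequence of the two breaking bonds. The blind forecast that C2-O1 would change before C5-C11 along the path has the numbers leaning for it: they put C2-O1 ahead at the transition state, though not by enough on every measure for a firm call.

As for the shape of the path, the forecast that the path would run in one stage holds: along the path the bonds change in one stage.

We look once more at C5-C11 and C2-O1: 94% into the stretch of the path in which the bonds change, the electronic energy at B3LYP-D3(BJ)/def2-SVP in the gas phase stands at 26.3 kcal/mol below the minimum at the reactant end of the path; C5-C11 is 2.35 Å long (bond order 0.08), C2-O1 is 2.30 Å long (0.03).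

Still, the point at 94% of that stretch is not the path's end: its energy stands 31.7 kcal/mol above the minimum at the product end of the path. The step has a reaction energy in electronic energy between the minima at the two ends of the path at B3LYP-D3(BJ)/def2-SVP in the gas phase that comes to -58.0 kcal/mol.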